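The forecaster saw two drawn structures, the reactant `[H]/N=[CH:3]/[N:9]=[C:6](O)O` and the product `N=[C:3]=[N:9][CH:6](O)O`, together with the bonds that change. It saw no energy, no distance and no optimised geometry. Everything else had to be reasoned out from connectivity.

What do the drawings say by themselves? H3 sits on C3 in the reactant and on C6 in the product. C3 and C6 are not bonded to each other; each is bonded to N9, which lies between them. C3-H3 breaks and C6-H3 forms. C6 carries two hydroxyl groups throughout. The atoms that take part, C3, N9, C6 and H3, close a ring of four atoms at the transition state.

How high would the climb be? The forecaster reasoned that a hydrogen crossing over a single bridging atom would have to sit between two carbons kept apart by their bonds to N9. It expected both bonds to the moving hydrogen to be long and weak at the top of the path, and it expected the angle at N9 to be pinched. The forecaster thought that the two hydroxyl groups would make C6 somewhat more ready to take up the hydrogen. It also thought that electron density gathering on N9 might steady C3 as the hydrogen leaves. The forecaster judged that neither help could remove the cost of the four-atom arrangement, so it expected a costly step of the unassisted kind.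

Where on the path would the top lie? The forecaster argued that conjugation along the chain would be lost in the product and that the new cumulated unit would give back little in exchange. From this it expected the two ends of the path to lie close in energy or the product end somewhat above, and so it guessed a transition state in the middle of the path. For the two distances it expected stretched and almost equal values, with the forming bond the longer of the two.

Now the calculation, beginning with geometry. The breaking bond starts as C3-H3 at 1.11 Å at the reactant end of the path. In the optimised saddle point the same bond appears as C3-H3 at 1.44 Å at the transition state. The forecast of 1.38 Å for C3-H3 came out 0.06 Å too short, which counts as a hit.

What of the new bond? The saddle point has C6-H3 at 1.50 Å, and once the shift is over the structure has C6-H3 at 1.11 Å at the product end of the path. On this distance, the blind forecast of 1.44 Å for C6-H3 at the transition state came out 0.06 Å too short, which counts as a hit.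

Is this saddle point really the hydrogen in motion? It carries a single imaginary frequency of 1272i cm-1. Within that mode, C6-H3 makes up 53% of the stretching of the two forming and breaking bonds in the imaginary mode, and C3-H3 makes up 47% of the stretching of the two forming and breaking bonds in the imaginary mode.

How far have the bonds come at that point? A word on definitions is needed: the bond orders are of Wiberg's kind, in the IAO basis and the charges are IAO charges, at B3LYP-D3(BJ)/def2-SVP. The moving hydrogen is tied to its two carbons by a C3-H3 bond order of 0.40 at the transition state and a C6-H3 bond order of 0.37. Along the bridge the analysis gives a C3-N9 bond order of 1.42 and a C6-N9 bond order of 1.08. Expressed as progress, the two forming and breaking bonds have made 49% of their change in bond order on average. The path has a single stage. Regarding the place of the top along the path, the blind forecast that the transition state would be central holds: the transition state is central.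

How do the two ends compare in energy? The convention comes before any value: the level is ωB97M-V/def2-TZVP//B3LYP-D3(BJ)/def2-SVP in the gas phase and the energies are given in electronic energy, unless something else is named; a barrier is counted from the minimum at the reactant end of the path. The product is separated from the reactant by a reaction energy of 9.1 kcal/mol in electronic energy between the minima at the two ends of the path at ωB97M-V/def2-TZVP//B3LYP-D3(BJ)/def2-SVP in the gas phase.

What does the crossing cost? The four-atom ring is reached over a barrier of 70.3 kcal/mol in electronic energy above the minimum at the reactant end of the path at ωB97M-V/def2-TZVP//B3LYP-D3(BJ)/def2-SVP in the gas phase. For that height, the blind forecast of 58.0 kcal/mol for the barrier in electronic energy above the minimum at the reactant end of the path at ωB97M-V/def2-TZVP//B3LYP-D3(BJ)/def2-SVP in the gas phase came out 12.3 kcal/mol too low.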